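Question: what does "the barrier" of the rearrangement of `[CH2:9]=[CH:4][CH2:3][O:6][c:5]1cc[cH:11][c:8](OC(C)=O)[cH:2]1` to `C=CC[C@H]1C(=O)C=CC=C1OC(C)=O` mean, and how does its value depend on what is chosen?

The reactant is a benzene ring with an allyl ether on C5 and an acetate ester on C8. C2 carries a hydrogen and stands between these two ring carbons. In the allyl group, O6 is joined to the methylene carbon C3, and C9 is the terminal alkene carbon. In the step, C2-C9 forms and O6-C3 breaks. C5-O6 rises to a double bond, and C3-C4 rises to a double bond. C4-C9 drops to a single bond. The ring is left as a dienone with a stereocentre at C2. At the transition state O6, C5, C2, C9, C4 and C3 make a six-membered ring in chair shape.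

The forecaster reasoned that migration to the carbon next to the ester group should be harder than in the parent ether. It expected the electronic effect of the ester to count for little. The forecaster judged that the loss of the benzene ring would outweigh the new carbonyl group, so the product should lie above the ether.

An energy now needs its convention: unless something else is named, an energy here is an electronic energy at ωB97M-V/def2-TZVP on geometries from B3LYP-D3(BJ)/def2-SVP in the gas phase, and a barrier is counted from the reactant at its lowest located minimum. For this saddle point the calculation finds a barrier of 39.1 kcal/mol in electronic energy above the reactant at its lowest located minimum at ωB97M-V/def2-TZVP//B3LYP-D3(BJ)/def2-SVP in the gas phase. On the height of the climb, the blind forecast of 34.0 kcal/mol for the barrier in electronic energy above the reactant at its lowest located minimum at ωB97M-V/def2-TZVP//B3LYP-D3(BJ)/def2-SVP in the gas phase was 5.1 kcal/mol too low. The two sides of the equation are separated by a reaction energy in electronic energy between the separate, relaxed molecules of the two sides at ωB97M-V/def2-TZVP//B3LYP-D3(BJ)/def2-SVP in the gas phase that comes to 7.0 kcal/mol. The blind forecast of 10.0 kcal/mol for the reaction energy in electronic energy between the separate, relaxed molecules of the two sides at ωB97M-V/def2-TZVP//B3LYP-D3(BJ)/def2-SVP in the gas phase was 3.0 kcal/mol too high.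

Next, the starting point of the count. Following the path back from the saddle point leads to a minimum, and from there one obtains a barrier of 39.1 kcal/mol in electronic energy above the minimum at the reactant end of the path at ωB97M-V/def2-TZVP//B3LYP-D3(BJ)/def2-SVP in the gas phase.

Then the level of theory, on unchanged geometries: keeping the structures of the saddle point and of the minima on both sides as B3LYP-D3(BJ)/def2-SVP gave them, the barrier in electronic energy above the reactant at its lowest located minimum in the gas phase is 33.5 kcal/mol at B3LYP-D3(BJ)/def2-SVP, 35.5 kcal/mol at B3LYP/6-31G(d), 40.5 kcal/mol at M06-2X/6-31G(d), 39.4 kcal/mol at ωB97X-D/def2-TZVP and 39.1 kcal/mol at ωB97M-V/def2-TZVP. Each can be set against the geometry's own level. With the plain functional, going from B3LYP-D3(BJ)/def2-SVP to B3LYP/6-31G(d)//B3LYP-D3(BJ)/def2-SVP, in electronic energy in the gas phase, raises the barrier, counted from the reactant at its lowest located minimum, by 2.0 kcal/mol. For the second functional, going from B3LYP-D3(BJ)/def2-SVP to M06-2X/6-31G(d)//B3LYP-D3(BJ)/def2-SVP, in electronic energy in the gas phase, raises the barrier, counted from the reactant at its lowest located minimum, by 7.0 kcal/mol. Finally, going from B3LYP-D3(BJ)/def2-SVP to ωB97X-D/def2-TZVP//B3LYP-D3(BJ)/def2-SVP, in electronic energy in the gas phase, raises the barrier, counted from the reactant at its lowest located minimum, by 5.8 kcal/mol.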